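Study notes, nitrile oxide plus alkene. The step as drawn: `CC[C:1]#[N+:3][O-:9].CC[C:6](C)=[CH2:5]>>CC[C:1]1=[N:3][O:9][CH2:5][C@:6]1(C)CC`. On the left, C1 carries an ethyl group and is triple-bonded to N3; N3 bears the formal plus charge and O9, at the end of that three-atom unit, bears the formal minus. In the alkene, C6 carries a methyl and an ethyl group, while its double-bond partner C5 is a plain methylene end. So the two alkene carbons differ: C6 has two carbon substituents and C5 has none. That makes it worth writing down which end goes where, and the drawing settles it: C1 joins C6, and O9 joins C5.

Two bonds form, C1-C6 and O9-C5. On the right stands a five-membered ring, read round as C1, N3, O9, C5, C6 and back to C1. C1 keeps its ethyl group. C1-N3 is triple on the left and double on the right. C6-C5 drops to a single bond. N3-O9 is drawn single on both sides, and the formal charges on N3 and O9 are gone in the product. C6 ends up with four different groups (C1, C5, the methyl and the ethyl), so it is a stereocentre, drawn here as one configuration. No hydrogen moves and nothing leaves: the product holds every atom of both reactants.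

All of this happens in the same step. At the saddle point the reacting atoms form a ring of five atoms: C1, N3, O9, C5 and C6. How high is that saddle point?

No structure was relaxed in a solvent: each number there rests on single points at the gas-phase geometries and is set against the gas phase; energies are electronic, at B3LYP-D3(BJ)/def2-SVP, the barrier counted from the complex of the two partners; 0.5 kcal/mol or less counts as about the same. The calculation gives this step a barrier of 19.1 kcal/mol in the gas phase. To keep straight on rereading: O9 ends up bonded to N3 and C5, and C1 ends up bonded to N3 and C6. With the conductor-like model, acetonitrile raises the barrier by 0.9 kcal/mol; toluene raises it by 0.4 kcal/mol: the second counts as about the same as in the gas phase. With SMD, acetonitrile raises the barrier by 0.8 kcal/mol; toluene raises it by 0.7 kcal/mol. Which of the two continuum models is used, the conductor-like one or SMD, moves the barrier by no more than 0.5 kcal/mol for either solvent. Charges are IAO charges. The labelled atoms are C1, N3 and O9 of the nitrile oxide and C5 and C6 of the alkene: C1-C6 and O9-C5 form, C6-C5 drops to a single bond, and C1-N3 goes from triple to double as drawn. Signs aside, the labelled atoms bear 0.28 e less charge at the transition state than at the reactant end of the path. Of every 100 steps computed alike whose labelled atoms bear over 0.10 e less charge, signs aside, at the transition state, acetonitrile in the conductor-like model lowers the barrier in 31, leaves it about the same in 37 and raises it in 32: this step is one of the 32 with the higher barrier; in SMD acetonitrile raises this step's barrier.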